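`C[C:5]1=[CH:3][C:7](=O)[C@:2]1(C)C(F)(F)F`

The question is this: when the group on C2 is varied across six members of one ring opening, how high are the barriers, and which other quantity goes along with them?

One bond has to be broken and none has to be made: C7-C2 breaks. Three further bonds change their order as drawn: C7-C3 rises to a double bond, C5-C2 rises to a double bond, and C3-C5 drops to a single bond. For the trifluoromethyl member the whole change reads `C[C:5]1=[CH:3][C:7](=O)[C@:2]1(C)C(F)(F)F>>C/[C:5]([CH:3]=[C:7]=O)=[C:2](/C)C(F)(F)F`. Each reactant as drawn is a four-membered ring that carries a ketone, and each product is an open chain. Going round the ring, C2 is bonded to C5 and C7, C5 is bonded to C3, and C3 is bonded to C7. C7 carries the oxygen on both sides of the arrow, and in the product C3, C7 and that oxygen are linked by double bonds.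

What differs between the members? C5 carries a methyl group in all six, C3 carries one hydrogen in all six, and C2 carries a methyl group in all six. The second substituent on C2 is the group that varies, and every other part of the reactant stays the same. C2 is one end of the bond that breaks, and the varied group stands directly on that atom.

The members fall into three groups by the atom that is bonded to C2. Two attach the group through carbon: the trifluoromethyl member, `C[C:5]1=[CH:3][C:7](=O)[C@:2]1(C)C(F)(F)F`, and the 4-pyridyl member, `C[C:5]1=[CH:3][C:7](=O)[C@:2]1(C)c1ccncc1`. One attaches it through silicon: the trimethylsilyl member, `C[C:5]1=[CH:3][C:7](=O)[C@:2]1(C)[Si](C)(C)C`. Three put a halogen on C2: the chloro member, `CC1=CC(=O)[C@@]1(C)Cl`, the bromo member, `CC1=CC(=O)[C@@]1(C)Br`, and the fluoro member, `CC1=CC(=O)[C@@]1(C)F`.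

Several questions are open. How high is the barrier for each group? How far has the breaking bond come at the transition state? Do its length there and the reaction energy go along with the barrier?

Energies come in at this point. The level is ωB97M-V/def2-TZVP//B3LYP-D3(BJ)/def2-SVP in the gas phase and the energies are given in electronic energy, unless something else is named; a barrier is counted from the minimum at the reactant end of the path.

Taking the two groups bonded through carbon, the calculation finds that the barrier in electronic energy above the minimum at the reactant end of the path at ωB97M-V/def2-TZVP//B3LYP-D3(BJ)/def2-SVP in the gas phase for the 4-pyridyl member, 29.4 kcal/mol, is lower than that for the trifluoromethyl member, 31.3 kcal/mol. Among the halogens on C2, the computed energies say that the barrier in electronic energy above the minimum at the reactant end of the path at ωB97M-V/def2-TZVP//B3LYP-D3(BJ)/def2-SVP in the gas phase for the bromo member, 30.3 kcal/mol, and that for the fluoro member, 29.6 kcal/mol, are about the same. The third halogen comes out with a 29.7 kcal/mol barrier in electronic energy above the minimum at the reactant end of the path at ωB97M-V/def2-TZVP//B3LYP-D3(BJ)/def2-SVP in the gas phase for the chloro member. For the group bonded through silicon, the highest barrier in electronic energy above the minimum at the reactant end of the path at ωB97M-V/def2-TZVP//B3LYP-D3(BJ)/def2-SVP in the gas phase in the series is 34.1 kcal/mol, for the trimethylsilyl member. The six computed barriers span a range of 4.7 kcal/mol between the lowest and the highest value of the barrier in electronic energy above the minimum at the reactant end of the path at ωB97M-V/def2-TZVP//B3LYP-D3(BJ)/def2-SVP in the gas phase in the series.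

Bond orders are the next matter, and for these the bond orders are of Wiberg's kind, in the IAO basis, at B3LYP-D3(BJ)/def2-SVP. How far has C7-C2 come at the transition state? With a halogen on C2, C7-C2 has made 59% of its change in bond order at the transition state of the fluoro member, C7-C2 has made 60% of its change in bond order at the transition state of the chloro member and C7-C2 has made 61% of its change in bond order at the transition state of the bromo member. For the remaining three groups, C7-C2 has made 63% of its change in bond order at the transition state of the trifluoromethyl member, C7-C2 has made 63% of its change in bond order at the transition state of the 4-pyridyl member and C7-C2 has made 63% of its change in bond order at the transition state of the trimethylsilyl member. On the position of the saddle point along the path, the transition state of the fluoro member is central, and the transition state of the chloro member is late.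

The same bond can also be read as a distance. How long is C7-C2 at the transition state in each member? In rising order of the length of C7-C2 at the transition state: the fluoro member, 2.11 Å, and the bromo member, 2.12 Å, and the chloro member, 2.12 Å, about the same; the 4-pyridyl member, 2.17 Å, and the trifluoromethyl member, 2.17 Å, and the trimethylsilyl member, 2.17 Å, about the same. Does that distance go along with the barrier here?

Among the six members, in every pair that differs in both, the lower barrier in electronic energy above the minimum at the reactant end of the path at ωB97M-V/def2-TZVP//B3LYP-D3(BJ)/def2-SVP in the gas phase goes with the shorter C7-C2 distance at the transition state; in three further pairs the barrier differs though that distance does not.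

Now the reaction energies. For the two groups bonded through carbon, the ring opening comes out with a reaction energy of 4.9 kcal/mol in electronic energy between the minima at the two ends of the path at ωB97M-V/def2-TZVP//B3LYP-D3(BJ)/def2-SVP in the gas phase for the trifluoromethyl member and a reaction energy of 2.2 kcal/mol in electronic energy between the minima at the two ends of the path at ωB97M-V/def2-TZVP//B3LYP-D3(BJ)/def2-SVP in the gas phase for the 4-pyridyl member. The group bonded through silicon gives a reaction energy of 5.3 kcal/mol in electronic energy between the minima at the two ends of the path at ωB97M-V/def2-TZVP//B3LYP-D3(BJ)/def2-SVP in the gas phase for the trimethylsilyl member. With a halogen on C2, the calculation has a reaction energy of 3.1 kcal/mol in electronic energy between the minima at the two ends of the path at ωB97M-V/def2-TZVP//B3LYP-D3(BJ)/def2-SVP in the gas phase for the chloro member, a reaction energy of 4.1 kcal/mol in electronic energy between the minima at the two ends of the path at ωB97M-V/def2-TZVP//B3LYP-D3(BJ)/def2-SVP in the gas phase for the bromo member and a reaction energy of 1.7 kcal/mol in electronic energy between the minima at the two ends of the path at ωB97M-V/def2-TZVP//B3LYP-D3(BJ)/def2-SVP in the gas phase for the fluoro member. Does the reaction energy go along with the barrier here?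

Among the six members, in every pair that differs in both, the lower barrier in electronic energy above the minimum at the reactant end of the path at ωB97M-V/def2-TZVP//B3LYP-D3(BJ)/def2-SVP in the gas phase goes with the lower reaction energy between the minima at the two ends of the path; in one further pair the barrier differs though the reaction energy does not.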